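Let us look at what sits on the reacting atoms in `C1C[N+:7]([O-:9])=[CH:6]C1.C1COC(C[C:5]#[CH:8])O1>>C1C[N:7]2[O:9][C:5](CC3OCCO3)=[CH:8][C@@H:6]2C1`. On the left, a five-membered ring holds N7, which bears the oxygen O9 and a double bond to C6, and C6 carries one hydrogen. In the alkyne, C8 is the terminal carbon with its hydrogen, while C5 carries a methylene that leads to a five-membered ring with two oxygens. The step drawn here, read from left to right, is a 1,3-dipolar cycloaddition of a nitrone to an alkyne. Reading across, we see two new bonds, C6-C8 and O9-C5, and C6-N7 drops to a single bond. C8-C5 is drawn triple on the left and double on the right.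

The forecaster reasoned that the alkyne is unactivated and that the plain alkyl chain on C5 would not conjugate with the triple bond. It reasoned that this barrier should be somewhat harder to cross than one with a strained or activated alkene. A cyclic nitrone locked in a reactive geometry should help a little. On the reaction energy the forecaster reasoned that two sigma bonds gained for two pi bonds lost should make the step strongly exothermic. It expected the step to be more exothermic than with an alkene, since the product would keep a double bond conjugated with the ring oxygen.

Before we write any energy down, we agree on terms: the setting, unless another is named: electronic energy, ωB97M-V/def2-TZVP//B3LYP-D3(BJ)/def2-SVP, the gas phase, with a barrier measured from the separated molecules. The calculation gives us a barrier of 11.9 kcal/mol in electronic energy above the separated molecules at ωB97M-V/def2-TZVP//B3LYP-D3(BJ)/def2-SVP in the gas phase. On the height of this saddle point, the blind forecast of 15.0 kcal/mol for the barrier in electronic energy above the separated molecules at ωB97M-V/def2-TZVP//B3LYP-D3(BJ)/def2-SVP in the gas phase proved 3.1 kcal/mol too high.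

Now we walk through the kinds of energy on the same saddle point. Next on the board comes a barrier of 13.2 kcal/mol in electronic energy with zero-point energy above the separated molecules at ωB97M-V/def2-TZVP//B3LYP-D3(BJ)/def2-SVP in the gas phase. Then we write a barrier of 12.7 kcal/mol in enthalpy above the separated molecules at ωB97M-V/def2-TZVP//B3LYP-D3(BJ)/def2-SVP in the gas phase. The entry after that is a barrier of 26.1 kcal/mol in free energy (harmonic, 1 atm) above the separated molecules at ωB97M-V/def2-TZVP//B3LYP-D3(BJ)/def2-SVP in the gas phase. Beside it we put a barrier of 26.9 kcal/mol in free energy (low modes after Grimme, 1 atm) above the separated molecules at ωB97M-V/def2-TZVP//B3LYP-D3(BJ)/def2-SVP in the gas phase.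

The standard state for a free energy of dissolved molecules is unit molarity rather than a fixed pressure. That choice brings us to a barrier of 24.3 kcal/mol in free energy (harmonic, 1 M) above the separated molecules at ωB97M-V/def2-TZVP//B3LYP-D3(BJ)/def2-SVP in the gas phase. Its partner on the board is a barrier of 25.0 kcal/mol in free energy (low modes after Grimme, 1 M) above the separated molecules at ωB97M-V/def2-TZVP//B3LYP-D3(BJ)/def2-SVP in the gas phase.

Now we hold the geometries still and change the method. One set of structures, the saddle point and the minima on both sides as optimised at B3LYP-D3(BJ)/def2-SVP, gives a barrier in electronic energy above the separated molecules in the gas phase of 5.8 kcal/mol at B3LYP-D3(BJ)/def2-SVP, 5.8 kcal/mol at B3LYP-D3(BJ)/6-31G(d), 12.2 kcal/mol at B3LYP-D3(BJ)/def2-TZVP, 13.5 kcal/mol at M06-2X/def2-TZVP and 11.9 kcal/mol at ωB97M-V/def2-TZVP. Going across the row, from B3LYP-D3(BJ)/def2-SVP to B3LYP-D3(BJ)/6-31G(d)//B3LYP-D3(BJ)/def2-SVP the barrier, counted from the separated molecules, moves by 0.0 kcal/mol: the two values count as about the same; both barriers are in electronic energy in the gas phase. Next along, with B3LYP-D3(BJ)/def2-SVP as the reference, B3LYP-D3(BJ)/def2-TZVP//B3LYP-D3(BJ)/def2-SVP gives a barrier, counted from the separated molecules, that is 6.4 kcal/mol higher, in electronic energy in the gas phase. With B3LYP-D3(BJ)/def2-SVP as the reference, M06-2X/def2-TZVP//B3LYP-D3(BJ)/def2-SVP gives a barrier, counted from the separated molecules, that is 7.7 kcal/mol higher, in electronic energy in the gas phase.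

That leaves the place where the step leads. The path shows a reaction energy that comes to -41.2 kcal/mol in electronic energy between the minima at the two ends of the path at ωB97M-V/def2-TZVP//B3LYP-D3(BJ)/def2-SVP in the gas phase. The same path carries a reaction energy that comes to -37.0 kcal/mol in electronic energy between the minima at the two ends of the path at B3LYP-D3(BJ)/def2-SVP in the gas phase. The step delivers a reaction energy that comes to -51.0 kcal/mol in electronic energy between the separate, relaxed molecules of the two sides at ωB97M-V/def2-TZVP//B3LYP-D3(BJ)/def2-SVP in the gas phase. The blind forecast of -37.0 kcal/mol for the reaction energy in electronic energy between the separate, relaxed molecules of the two sides at ωB97M-V/def2-TZVP//B3LYP-D3(BJ)/def2-SVP in the gas phase proved 14.0 kcal/mol too high.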